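Put yourself where the forecaster stood. It could see the two structures, the bonds that change, the level, the medium and what was being asked. It could see no number of the calculation: no energy, no length, no charge. You get the same view now: `C[N:2]=[N+:6]=[N-:3].C/[CH:9]=[CH:5]\C1CCC1>>C[N:2]1[N:6]=[N:3][C@H:5](C2CCC2)[C@@H:9]1C`.

As drawn, from left to right, this step is a 1,3-dipolar cycloaddition of an azide to an alkene. Partner A is `C[N:2]=[N+:6]=[N-:3]`, which bears N2, N3 and N6, and partner B is `C/[CH:9]=[CH:5]\C1CCC1`, which bears C5 and C9.

Read the labels with care, because everything that follows hangs on them. N2 carries the methyl group, N3 is the free end of the chain, and N6 sits between them. On the carbon-carbon double bond, C9 carries a methyl group and C5 carries the cyclobutyl ring. What has to happen? Two bonds form, N2-C9 and N3-C5, and a ring of five atoms closes: N2, N6, N3, C5 and C9.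

Now follow the forecaster, starting with the two new bonds. The forecaster thought N3 was the more reactive end of the dipole. It expected N3-C5 to be somewhat shorter than N2-C9 at the transition state. The forecaster reasoned that the alkyl groups on both carbons would keep the two ends similar, so the difference should stay small.

Where would the transition state sit along the path? The forecaster reasoned that an exothermic step should pull it toward the reactant side. It thought the bonds would be well along at that point. The forecaster concluded that the transition state would be central.

And how high would the barrier be? The forecaster reasoned that methyl and cyclobutyl were simple alkyl groups that would give no electronic bias to lower it. It judged the alkene a mediocre partner for the azide.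

Now turn to the calculation and take it item by item. What kind of path do you get? The path runs in one stage, and the saddle point has a single imaginary frequency of 381i cm-1.

How long are the forming bonds there? The optimised structure has N2-C9 measuring 2.19 Å at the transition state. The forecast of 2.28 Å for N2-C9 is 0.09 Å longer than the calculated value and counts as a hit. Across the ring, the saddle point has N3-C5 measuring 2.15 Å. The forecast of 2.17 Å for N3-C5 is 0.02 Å longer than the calculated value and counts as a hit. Set the two side by side and you can read that N2-C9 at the transition state, 2.19 Å, is longer than N3-C5, 2.15 Å. For scale, the finished ring has N2-C9 measuring 1.47 Å at the product end of the path and N3-C5 measuring 1.49 Å.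

Lengths are one measure, and bond orders are another. Bond orders are Wiberg bond orders in the IAO basis and charges are IAO charges, at B3LYP-D3(BJ)/def2-SVP. What do you find for the forming pair at the saddle point? The structure has N2-C9 with a bond order of 0.31 at the transition state and N3-C5 with a bond order of 0.35. Inside the partners, the same structure has N2-N6 with a bond order of 1.43, C9-C5 with a bond order of 1.52 and N6-N3 with a bond order of 2.07. Now put the forming bonds on a scale from start to finish. N2-C9 stands at 32% of its change in bond order, and N3-C5 stands at 36% of its change in bond order. The two forming bonds have made 34% of their change in bond order on average. As for the place of the saddle point on the path, the blind forecast that the transition state would be central does not hold: the saddle point is early.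

How much charge has crossed between the partners by this point? Partner A has taken up 0.07 e of charge at the transition state, and partner B has given up 0.07 e of charge at the transition state.

Energies come next, so you need the convention first. The level is ωB97M-V/def2-TZVP//B3LYP-D3(BJ)/def2-SVP in the gas phase, the energies are given in electronic energy and a barrier is counted from the separated molecules, unless something else is named. Which pair of frontier orbitals stands closer? The gap from the HOMO of partner A to the LUMO of partner B at B3LYP-D3(BJ)/def2-SVP, 7.5 eV, is larger than the gap from the HOMO of partner B to the LUMO of partner A at B3LYP-D3(BJ)/def2-SVP, 5.8 eV.

What does it cost to bend each partner into its shape at the saddle point? The electronic distortion energy of partner A at B3LYP-D3(BJ)/def2-SVP in the gas phase, 21.4 kcal/mol, is larger than that of partner B, 7.7 kcal/mol. Now do the bookkeeping on that cost: the 21.4 kcal/mol of electronic energy to distort partner A, the 7.7 kcal/mol of electronic energy to distort partner B and the electronic interaction energy of -15.3 kcal/mol between them add up to the barrier of 13.8 kcal/mol in electronic energy above the separated molecules at B3LYP-D3(BJ)/def2-SVP in the gas phase.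

Does a continuum medium change the picture? Going from the gas phase to a conductor-like polarizable continuum model of acetonitrile at B3LYP-D3(BJ)/def2-SVP, in electronic energy, raises the barrier, counted from the separated molecules, by 1.2 kcal/mol. Try a second model. Going from the gas phase to the SMD (solvation model based on density) continuum model of acetonitrile at B3LYP-D3(BJ)/def2-SVP, in electronic energy, moves the barrier, counted from the separated molecules, by 0.1 kcal/mol: the two values count as about the same. Then try the other medium. Going from the gas phase to the SMD (solvation model based on density) continuum model of toluene at B3LYP-D3(BJ)/def2-SVP, in electronic energy, moves the barrier, counted from the separated molecules, by 0.3 kcal/mol: the two values count as about the same.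

What does the whole step deliver? From start to finish, the calculation comes to a -33.7 kcal/mol reaction energy at ωB97M-V/def2-TZVP//B3LYP-D3(BJ)/def2-SVP in the gas phase, in electronic energy, between the separate, relaxed molecules of the two sides.

And the barrier itself, across the functionals? On the geometries optimised at B3LYP-D3(BJ)/def2-SVP, the saddle point's and those of the minima on both sides, the barrier in electronic energy above the separated molecules in the gas phase comes to 13.8 kcal/mol at B3LYP-D3(BJ)/def2-SVP, 12.9 kcal/mol at B3LYP-D3(BJ)/6-31G(d), 22.3 kcal/mol at M06-2X/def2-TZVP, 22.0 kcal/mol at ωB97X-D/def2-TZVP and 19.9 kcal/mol at ωB97M-V/def2-TZVP. The blind forecast of 22.0 kcal/mol for the barrier in electronic energy above the separated molecules at ωB97M-V/def2-TZVP//B3LYP-D3(BJ)/def2-SVP in the gas phase lies 2.1 kcal/mol over the calculated value.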